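Exam question: starting from the structures in `Cc1ccc(/[CH:2]=[S+:1]/[O-:4])cc1.C[C:6]#[C:8]Br>>Cc1ccc([C@@H:2]2[S:1][O:4][C:6](C)=[C:8]2Br)cc1`, follow this step from the reactant end to the product end, and state where the transition state lies and how high the barrier is.

Answer. At the reactant end no bond has started to change, and the two partners are those drawn: `Cc1ccc(/[CH:2]=[S+:1]/[O-:4])cc1` and `C[C:6]#[C:8]Br`. In the sulfine, C2 carries one hydrogen and a benzene ring that bears a methyl group para to C2; C2 is double-bonded to S1, and S1 is bonded to O4. The drawing puts a formal positive charge on S1 and a formal negative charge on O4. In the alkyne, C6 and C8 are joined by a triple bond; C6 bears a methyl group and C8 a bromine atom.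

The step drawn here, read from left to right, is a 1,3-dipolar cycloaddition of a sulfine (a thiocarbonyl oxide) to an alkyne.

The product is `C[C:6]1=[C:8](Br)[C@H:2](c2ccc(C)cc2)[S:1][O:4]1`. Its ring has five atoms: C2, S1, O4, C6 and C8. Two bonds form, C2-C8 and O4-C6, and each joins an atom of the sulfine to an atom of the alkyne. C2 is bonded in the product to C8, the carbon that bears bromine, and O4 to C6, the carbon that bears the methyl group. C2-S1 drops to a single bond. C8-C6, a triple bond in the alkyne, is a double bond in the product. The formal charges on S1 and O4 are gone in the product. C2 is a stereocentre there, with hydrogen, the benzene ring, S1 and C8 as its four substituents.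

For the energies along the path, unless something else is named, an energy here is an electronic energy at B3LYP-D3(BJ)/def2-SVP in the gas phase, and a barrier is counted from the complex of the two partners. Throughout, bond orders are Wiberg bond orders in the IAO basis.

The atoms to watch are C2 and C8, and O4 and C6. Where does the transition state lie? The transition state lies at 36% of the stretch of the path in which the bonds change. For C2-C8 and O4-C6, at 36% of the stretch of the path in which the bonds change the electronic energy at B3LYP-D3(BJ)/def2-SVP in the gas phase is 17.4 kcal/mol above the complex of the two partners, with C2-C8 at 2.27 Å (bond order 0.30), O4-C6 at 2.18 Å (0.26).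

How high is the barrier? The calculation arrives at a barrier in electronic energy above the complex of the two partners at B3LYP-D3(BJ)/def2-SVP in the gas phase that comes to 17.4 kcal/mol. Beside it stands a barrier in electronic energy above the complex of the two partners at ωB97M-V/def2-TZVP//B3LYP-D3(BJ)/def2-SVP in the gas phase that comes to 23.7 kcal/mol.

How far have the two forming bonds come at the transition state? The two forming bonds have made 27% of their change in bond order at the transition state, on average: by that measure (under 40% early, over 60% late) it is early; where it lies on the way, in per cent of the stretch, is another measure. The path runs in one stage.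

Then come C2-C8 and O4-C6 once more: at 76% of the stretch of the path in which the bonds change the electronic energy at B3LYP-D3(BJ)/def2-SVP in the gas phase is 12.8 kcal/mol below the complex of the two partners, with C2-C8 at 1.78 Å (bond order 0.84), O4-C6 at 1.71 Å (0.79).

At 76% of that stretch the path is not yet at its end: the energy there lies 44.8 kcal/mol above the minimum at the product end of the path. In the calculation, the step has a reaction energy in electronic energy between the minima at the two ends of the path at B3LYP-D3(BJ)/def2-SVP in the gas phase that comes to -57.6 kcal/mol. A basis as small as def2-SVP describes oxidised sulfur poorly. With the geometries unchanged, a better level, ωB97M-V/def2-TZVP, gives this step a reaction energy of -52.0 kcal/mol.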